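Which groups sit on or next to the reacting atoms? The labels stand in the reaction as drawn: `CC(=O)N(C)c1ccc[c:9]([N:7]=[N+:2]=[N-:8])[n:4]1>>CC(=O)N(C)c1ccc[c:9]2[n:7][n:2][n:8][n:4]12`.

The reactant `CC(=O)N(C)c1ccc[c:9]([N:7]=[N+:2]=[N-:8])[n:4]1` is a pyridine ring with two substituents, one on each of the two ring carbons beside the ring nitrogen N4. One of these carbons is C9, and it bears the azide group through N7. The other carries an amide nitrogen, which in turn holds a methyl group and an acetyl group. The remaining three ring carbons each carry a hydrogen.

And the azide chain itself? N7 stands between C9 and N2. N2 is the central atom and has the formal positive charge. N8 is the terminal atom, has the formal negative charge, and is bonded to N2 alone. Neither N2 nor N8 bears a substituent.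

What kind of step is this? The step drawn here, read from left to right, is an azide-tetrazole ring closure.

Which bond is new? The terminal atom of the azide chain reaches the ring nitrogen on the neighbouring position, and N4-N8 forms. This is the one new bond of the step, and no bond breaks in it. Seen from N4, the two neighbours in the ring are C9, with the azide group, and the carbon with the amide nitrogen, so the atom that takes up the new bond is flanked by both substituents. N4 has two neighbours in the reactant and three in the product.

What else changes along the chain? C9-N7, drawn as a single bond in the reactant, gains double-bond character, and N7-N2, drawn there as a double bond, loses double-bond character.

What does the product look like? The product `CC(=O)N(C)c1ccc[c:9]2[n:7][n:2][n:8][n:4]12` holds a five-membered ring fused to a six-membered ring. The atoms of the new ring are C9, N7, N2, N8 and N4, and C9 and N4 belong to both rings. The amide nitrogen, with its methyl and acetyl groups, stays on its ring carbon beside N4.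

A bond's progress is the share made of its change in Wiberg bond order from end to end of the path; the energies, electronic, in the gas phase, at B3LYP-D3(BJ)/def2-SVP, count from the minimum at the reactant end of the path. 22.8 kcal/mol is the barrier, +6.8 kcal/mol the reaction energy. The saddle point has N4-N8 at 1.92 Å (bond order 0.50).

42%: so far the forming bond has come at the saddle point; over 382 steps of the class, computed alike, the median is 36%, and the middle eight tenths run from 23% to 39%: this step lies over the upper end of that span. Of these steps the half with a reaction energy of +0.9 kcal/mol or under has its saddle points at a median of 25%, the other half at 38%: in this class the bonds have come less far at the saddle points of the steps with the lower reaction energies; this step is of the half with the higher reaction energies. Three classes, computed alike and ordered by their median reaction energies, each with that median and, behind it, the median of how far the bonds have come at its saddle points: 123 steps of the kind a 1,3-dipolar cycloaddition of an azomethine ylide to an alkyne: -67.2 kcal/mol, 21%; 53 steps of the kind a [2+2] cycloaddition of a ketene with an alkene to a cyclobutanone: -28.4 kcal/mol, 41%; this step's own class, 382 steps: +0.9 kcal/mol, 36%. Eight of ten or more of the steps of this step's class keep within 13 points of its median; allow for as much on a next step of the class; less far the lower that next step's reaction energy. At the more reliable ωB97M-V/def2-TZVP the median reaction energy for this step's class would be about -5 kcal/mol in place of +0.9 kcal/mol, so over half of the steps counted for it are downhill, not uphill.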